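The bonds to be made and broken, named by their atom labels, are read off the reaction as drawn: `Cl[C:11]1=[CH:2][CH2:10][CH2:6][CH:4]=[CH:9]1.N#C/[CH:1]=[CH:12]/C#N>>Cl[c:11]1[cH:2][cH:10][cH:6][cH:4][cH:9]1.N#C[CH2:1][CH2:12]C#N`. As drawn, from left to right, this step is a transfer of two hydrogens from a dihydroarene to an alkene, drawn as one step. The dihydroarene `Cl[C:11]1=[CH:2][CH2:10][CH2:6][CH:4]=[CH:9]1` is a six-membered carbon ring with one chlorine substituent and two ring double bonds. The alkene `N#C/[CH:1]=[CH:12]/C#N` has two carbons, a cyano group at each end, and is drawn trans. On the product side stand chlorobenzene, `Cl[c:11]1[cH:2][cH:10][cH:6][cH:4][cH:9]1`, and the saturated dinitrile `N#C[CH2:1][CH2:12]C#N`, in which a two-carbon chain joins the two cyano groups. New on the product side are H10-C1 and H6-C12; gone are H10-C10 and C6-H6. The two departing hydrogens sit on neighbouring ring carbons, C10 and C6, and each of these carbons carries one further hydrogen as drawn. The receiving carbons C1 and C12 each carry one hydrogen and one cyano group on the reactant side, and C1-C12 drops to a single bond. The product ring is a benzene ring: C10-C6, C10-C2, C6-C4 and C9-C11 gain double-bond character, and C11-C2 and C4-C9 are drawn double on the reactant side alone. Everything here is at B3LYP-D3(BJ)/def2-SVP in the gas phase, the geometries and harmonic frequencies too; in this class two molecules become two others; for both reaction energies the reactant side's energy is taken off the product side's: a difference between the separate, relaxed molecules of the two sides; each species counts as an ideal gas at 1 atm, 298.15 K. The correction of this step is +1.7 kcal/mol: its reaction energy is -38.0 kcal/mol in electronic energy and -36.3 kcal/mol in free energy. By itself the entropy term is +0.7 kcal/mol: no molecule is gained or lost, so little free motion is traded for vibration or back; zero-point energy and thermal enthalpy make up the other +1.0 kcal/mol of the correction. Over 2,071 computed steps of every class in which two molecules become two others (up to 23 non-hydrogen atoms), the corrections centre on a median of +1.9 kcal/mol, with four in five between +0.1 kcal/mol and +3.7 kcal/mol; without a class to go by, the estimate is the electronic reaction energy plus 1.9 kcal/mol, give or take 1.8 kcal/mol. A step run backwards has the opposite correction, though, so that estimate holds only for steps like those counted. In this class by itself 42 steps are counted: a median correction of +1.2 kcal/mol, with four in five from +0.2 kcal/mol to +1.7 kcal/mol; this step lies at the upper end of that range. For a further step of the class: add 1.2 kcal/mol to its electronic reaction energy to obtain the one in free energy; margin 1.0 kcal/mol, as far as that range reaches from the median; both margins are on the correction between the two kinds of energy, neither on the level's own error. On this step the coarser rule gives -36.1 kcal/mol against -36.3 kcal/mol computed: 0.2 kcal/mol apart, inside the coarser rule's margin of 1.8 kcal/mol. By the class's median, -38.0 kcal/mol plus 1.2 kcal/mol, the estimate for this step is -36.8 kcal/mol: a gap of 0.5 kcal/mol to the computed -36.3 kcal/mol, inside the class's margin of 1.0 kcal/mol; here the coarser rule comes nearer.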